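`C[Si](C)(C)/[CH:3]=[CH:9]\[CH2:5][B:4](C)C`

A: At boron, B4-C3 has to form and B4-C5 has to break: `C[Si](C)(C)/[CH:3]=[CH:9]\[CH2:5][B:4](C)C>>C[Si](C)(C)[C@@H:3]([B:4](C)C)[CH:9]=[CH2:5]`. The step drawn here, read from left to right, is a 1,3-borotropic shift of an allylboron compound.

B: What changes in the carbon chain between those two bonds?

A: C9-C3 drops to a single bond and C5-C9 rises to a double bond. Boron starts on the methylene carbon C5 and ends on C3, the carbon that carries the trimethylsilyl group. In the product, C3 is bonded to silicon, boron, C9 and one hydrogen, and C5 is a terminal methylene. The two methyl groups on boron stay where they are.

B: Then what is open? How high is the saddle point between these two structures? Is one number enough to quote for it? Where does the step come out?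

A: Take the height. Unless something else is named, an energy here is an electronic energy at ωB97M-V/def2-TZVP on geometries from B3LYP-D3(BJ)/def2-SVP in the gas phase, and a barrier is counted from the reactant at its lowest located minimum. For boron on its way from C5 to C3, the calculation gives a barrier of 13.0 kcal/mol in electronic energy above the reactant at its lowest located minimum at ωB97M-V/def2-TZVP//B3LYP-D3(BJ)/def2-SVP in the gas phase.

B: That is one saddle point and one number. What do other levels give on the same structures?

A: The barrier in electronic energy above the reactant at its lowest located minimum in the gas phase, always with the saddle point and the minima on both sides as optimised at B3LYP-D3(BJ)/def2-SVP, comes to 15.4 kcal/mol at B3LYP-D3(BJ)/def2-SVP, 17.2 kcal/mol at B3LYP-D3(BJ)/def2-TZVP, 12.9 kcal/mol at ωB97X-D/def2-SVP, 14.3 kcal/mol at ωB97X-D/def2-TZVP and 13.0 kcal/mol at ωB97M-V/def2-TZVP.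

B: And against the level that produced the geometries?

A: That level serves as the reference for three shifts. In electronic energy in the gas phase, the change from B3LYP-D3(BJ)/def2-SVP to B3LYP-D3(BJ)/def2-TZVP//B3LYP-D3(BJ)/def2-SVP raises the barrier, counted from the reactant at its lowest located minimum, by 1.8 kcal/mol. Next, in electronic energy in the gas phase, the change from B3LYP-D3(BJ)/def2-SVP to ωB97X-D/def2-SVP//B3LYP-D3(BJ)/def2-SVP lowers the barrier, counted from the reactant at its lowest located minimum, by 2.5 kcal/mol. The third comparison runs the same way: in electronic energy in the gas phase, the change from B3LYP-D3(BJ)/def2-SVP to ωB97X-D/def2-TZVP//B3LYP-D3(BJ)/def2-SVP lowers the barrier, counted from the reactant at its lowest located minimum, by 1.1 kcal/mol.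

B: What does a continuum medium do to the barrier?

A: Going from the gas phase to a conductor-like polarizable continuum model of acetonitrile at B3LYP-D3(BJ)/def2-SVP, in electronic energy, moves the barrier, counted from the reactant at its lowest located minimum, by 0.1 kcal/mol, which counts as about the same.

B: And the second model of that solvent?

A: Going from the gas phase to the SMD (solvation model based on density) continuum model of acetonitrile at B3LYP-D3(BJ)/def2-SVP, in electronic energy, moves the barrier, counted from the reactant at its lowest located minimum, by 0.1 kcal/mol, which counts as about the same.

B: Then the other solvent, with each of its two models?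

A: Going from the gas phase to a conductor-like polarizable continuum model of toluene at B3LYP-D3(BJ)/def2-SVP, in electronic energy, moves the barrier, counted from the reactant at its lowest located minimum, by 0.0 kcal/mol, which counts as about the same. In turn, going from the gas phase to the SMD (solvation model based on density) continuum model of toluene at B3LYP-D3(BJ)/def2-SVP, in electronic energy, moves the barrier, counted from the reactant at its lowest located minimum, by 0.1 kcal/mol, which counts as about the same.

B: Where does the step lead, once boron sits on C3?

A: The calculation finds a -3.2 kcal/mol reaction energy in electronic energy between the minima at the two ends of the path at B3LYP-D3(BJ)/def2-SVP in the gas phase. The step has a -4.1 kcal/mol reaction energy in electronic energy between the minima at the two ends of the path at ωB97M-V/def2-TZVP//B3LYP-D3(BJ)/def2-SVP in the gas phase.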